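The forecaster reasoned that the cost of this step would be set by the migrating methyl group. It reasoned that a hydrogen could be shared softly between two centres, whereas a saturated carbon would have to invert and bridge its two partners while carrying three hydrogens, though it was mistaken about the need to invert, since a group transfer of this kind is allowed with retention. The forecaster judged that such bridging would be poorly stabilised. It argued further that the carbon-carbon bond to be broken should be strong, and that the alkane would offer nothing beyond simple alkyl branching to stabilise a radical or a charge. The polarity of the hydroxydiazene was expected to help little, since the forecaster pictured the methyl group arriving at the oxygen-bearing nitrogen. A barrier above that of an ordinary retro-ene step was therefore expected. The forecaster thought the exchange of bonds should be roughly balanced in energy, and it concluded that the transition state should be central. It expected the carbon-carbon bond to be long there, and it expected the hydrogen to lie about equally between its carbon and its nitrogen.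

The structures themselves can be set side by side. The reactants are `CC(C)C` and `[H]/N=N/O`, the products `C=CC` and `CN(N)O`, and the labelled reaction is `C[CH:4]([CH3:5])[CH3:7].[H]/[N:9]=[N:6]/O>>C[CH:4]=[CH2:5].O[N:6]([NH2:9])[CH3:7]`. Between the two sides C4-C7 breaks and C5-H5 breaks, while C7-N6 forms and H5-N9 forms. The six reacting atoms C7, C4, C5, H5, N9 and N6 make up a ring at the transition state.

The geometry of the saddle point comes before any energy. The calculation gives 1.19 Å for H5-N9 and 2.25 Å for C7-N6 and 1.47 Å for C5-H5 and 2.42 Å for C4-C7 at the transition state. For the electronic description, the bond orders are of Wiberg's kind, in the IAO basis and the charges are IAO charges, at B3LYP-D3(BJ)/def2-SVP on the data set's geometries. On the two bonds to the hydrogen: C5-H5 has made 66% of its change in bond order at the transition state, and H5-N9 has made 62% of its change in bond order. On the two bonds to the methyl carbon: C4-C7 has made 61% of its change in bond order, and C7-N6 has made 42% of its change in bond order. Within the methyl transfer, C4-C7 is further along than C7-N6 at the transition state. For the four bonds as a group, the four forming and breaking bonds have made 58% of their change in bond order on average at the transition state, and the calculation gives a synchronicity of 0.91 at the transition state. The two bonds that keep their atoms joined on both sides show a bond order of 1.46 for C4-C5 at the transition state and a bond order of 1.39 for N6-N9.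

The energies need their convention stated: the level is B3LYP-D3/TZVP in the gas phase and the energies are given in electronic energy, unless something else is named; a barrier is counted from the separate reactants, each as the data set optimised it on its own. The RGD1 data set gives the energies, at B3LYP-D3/TZVP; ours, on the set's geometries, are the bond orders and charges, at B3LYP-D3(BJ)/def2-SVP; the set assigned the saddle point to this reaction with a trained classifier, and it reports no path followed from it at a DFT level. For the forward direction the calculation gives a 98.2 kcal/mol barrier in electronic energy at B3LYP-D3/TZVP in the gas phase (above the separate reactants, each as the data set optimised it on its own). The two sides are separated by a 21.1 kcal/mol reaction energy in electronic energy at B3LYP-D3/TZVP in the gas phase (between the molecules of the two sides, each as the data set optimised it on its own). At this level the step is further uphill than the roughly balanced exchange that the forecaster expected. For the back reaction the calculation gives a reverse barrier in electronic energy at B3LYP-D3/TZVP in the gas phase (above the separate products, each as the data set optimised it on its own) that comes to 77.2 kcal/mol.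

The verdicts can now be taken item by item. On the height of the barrier: the blind forecast of 65.0 kcal/mol for the barrier in electronic energy at B3LYP-D3/TZVP in the gas phase (above the separate reactants, each as the data set optimised it on its own) lies 33.2 kcal/mol under the calculated value. On the position of the saddle point: the blind forecast that the transition state would be central holds: this is a central transition state. On the hydrogen and its nitrogen: the blind forecast of 1.35 Å for H5-N9 at the transition state is 0.16 Å longer than the calculated value. On the breaking carbon-carbon bond: the forecast of 2.15 Å for C4-C7 is 0.27 Å shorter than the calculated value.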